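Look at the reaction as drawn: `c12n(cc(nc2NC2CC2)Oc2c([c:4]c(cc2)N(C(=O)Nc2cc(nn2-c2ccccc2)C(C)(C)C)C[CH:2]=[CH2:1])C)ccn1>>c1(Oc2nc(NC3CC3)c3n(c2)ccn3)ccc2N(C[CH:2][CH2:1][c:4]2c1C)C(=O)Nc1cc(C(C)(C)C)nn1-c1ccccc1`. What sits next to C4, the radical centre of the aryl ring? On one side you find a ring carbon carrying a methyl group, and beyond that a ring carbon carrying an ether oxygen. On the other side you find a ring carbon carrying a nitrogen. That nitrogen bears a carbonyl group and a methylene group, and the methylene group is joined to C2, the inner carbon of the alkene. C1 is the methylene terminus of that alkene, with only hydrogens on it. So C4 and C1 are tied together through the nitrogen.

The change drawn is an attack of an aryl radical on an allyl group that closes a six-membered ring.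

Which bonds change? C1-C4 forms, and C1-C2 turns into a single bond. The new ring runs through C4, the ring carbon beside it that carries the nitrogen, the nitrogen itself, the methylene group, C2 and C1. In the product the radical centre sits on C2.

That leaves you with some open questions. How close do C1 and C4 come at the transition state? What has happened there to the alkene bond? How large is the barrier, and where does the step finish?

Take the geometry now. The saddle point has C1-C4 of length 2.30 Å at the saddle point, alongside C1-C2 measuring 1.35 Å in the transition state. For comparison, the reactant side of the picture has C1-C2 measuring 1.32 Å at the path's start. The other side has C1-C4 measuring 1.51 Å at the path's end, alongside C1-C2 measuring 1.49 Å at the end of the path.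

Now the energies. Here, the measure is gas-phase free energy (1 atm, 298 K, low modes treated after Grimme), from the minimum at the start of the path. A neural network potential named OrbMol v2 provided both geometries and energies.

How high is the climb, then? The calculation arrives at a barrier that comes to 6.2 kcal/mol. And the finish? For the whole step you get a reaction energy that comes to -36.7 kcal/mol between the two end minima. The path was traced from a single initial conformer. The potential imitates ωB97M-V/def2-TZVPD.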